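`CCC[C:5]1=[C:10](C#N)[C:4](=[O:7])[C:3](=[O:1])[O:2]1`

What happens to the loss of carbon monoxide when the propyl group on C5 is exchanged for a 4-fluorophenyl group?

Let us take it slowly, beginning with that single change: the group on C5 is exchanged, and nothing else differs between the two starting rings. Here is the propyl member as drawn, `CCC[C:5]1=[C:10](C#N)[C:4](=[O:7])[C:3](=[O:1])[O:2]1>>CCC[C:5]([C:10](C#N)=[C:4]=[O:7])=[O:2].[C-:3]#[O+:1]`, and here is the 4-fluorophenyl member, `N#C[C:10]1=[C:5](c2ccc(F)cc2)[O:2][C:3](=[O:1])[C:4]1=[O:7]>>N#C[C:10]([C:5](c1ccc(F)cc1)=[O:2])=[C:4]=[O:7].[C-:3]#[O+:1]`. Now follow the labels across the arrow in either one. O2-C3 breaks and C3-C4 breaks, so C3 departs with O1 as carbon monoxide, and O1-C3 rises to a triple bond. What stays behind is an open chain, in which O2-C5 rises to a double bond, C4-C10 rises to a double bond and C10-C5 drops to a single bond.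

Where does your group sit relative to all this? It stands on C5, and C5 keeps both of its ring neighbours, O2 and C10. The group is therefore on an atom that neither gains nor loses a bonded partner, but right next to O2, an atom that loses a bond. That leaves three questions for us. How high is the barrier in each member? What do the two breaking bonds look like at each transition state? Where does each step end?

Begin with the barrier. Energies are given in electronic energy at ωB97M-V/def2-TZVP//B3LYP-D3(BJ)/def2-SVP in the gas phase and a barrier is counted from the reactant at its lowest located minimum, unless something else is named. In the calculation, going from the propyl member to the 4-fluorophenyl member raises the barrier in electronic energy above the reactant at its lowest located minimum at ωB97M-V/def2-TZVP//B3LYP-D3(BJ)/def2-SVP in the gas phase by 2.3 kcal/mol, from 27.0 kcal/mol to 29.3 kcal/mol.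

Next, the transition states, one bond at a time. For the bonds, the bond orders are of Wiberg's kind, in the IAO basis, at B3LYP-D3(BJ)/def2-SVP. Start with O2-C3, the bond at the neighbour of C5, and then turn to C3-C4: how long is each, and what share of its change in bond order has each made? The two members are about the same in the O2-C3 distance, the C3-C4 distance, the share of its change in bond order that O2-C3 has made and the share of its change in bond order that C3-C4 has made, all at the transition state. As for the place of the saddle point on the path, the transition state is late in both members.

Now look at where the step ends, with the open chain and carbon monoxide apart from each other. The reaction energy in electronic energy between the separate, relaxed molecules of the two sides at ωB97M-V/def2-TZVP//B3LYP-D3(BJ)/def2-SVP in the gas phase for the propyl member, 15.4 kcal/mol, is lower than that for the 4-fluorophenyl member, 17.3 kcal/mol.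

The method that produced the structures has its own pair of barriers, and the barrier in electronic energy above the reactant at its lowest located minimum at B3LYP-D3(BJ)/def2-SVP in the gas phase for the 4-fluorophenyl member, 32.8 kcal/mol, is higher than that for the propyl member, 28.5 kcal/mol.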